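The bonds to be made and broken are read from the labels of the drawn reaction: `[CH2:7]=[S+:1][O-:8].C/[CH:4]=[CH:3]\c1ccncc1>>C[C@@H:4]1[O:8][S:1][CH2:7][C@@H:3]1c1ccncc1`. As drawn, from left to right, this step is a 1,3-dipolar cycloaddition of a sulfine (a thiocarbonyl oxide) to an alkene. On the left stands the sulfine `[CH2:7]=[S+:1][O-:8]`, a three-atom chain in which the methylene carbon C7 is double-bonded to S1, which carries a formal positive charge, and S1 is bonded to O8, which carries a formal negative charge. Its partner, `C/[CH:4]=[CH:3]\c1ccncc1`, is an alkene with a C3-C4 double bond. C3 bears a hydrogen and a pyridine ring, joined through the ring carbon opposite the nitrogen; C4 bears a hydrogen and a methyl group; and the double bond is drawn with the pyridine ring and the methyl group cis. On the right stands a single molecule, `C[C@@H:4]1[O:8][S:1][CH2:7][C@@H:3]1c1ccncc1`, with a saturated five-membered ring and no formal charges, its ring atoms in sequence being O8, S1, C7, C3 and C4. C7-C3 is a new bond, and O8-C4 is a new bond that closes the ring. No bond is drawn as broken outright: C7-S1 drops to a single bond, and C3-C4 drops to a single bond. C3 and C4 are both stereocentres in the drawn product. One set of geometries, optimised at B3LYP-D3(BJ)/def2-SVP, serves both levels; each reaction energy is taken between the separate, relaxed molecules of the two sides; the energies are electronic, in the gas phase. For this step the calculation gives a reaction energy of -46.4 kcal/mol at B3LYP-D3(BJ)/def2-SVP and of -38.2 kcal/mol at ωB97M-V/def2-TZVP, a shift of +8.2 kcal/mol. In this class, with 512 steps counted, the shift has a median of +8.1 kcal/mol, eight of ten from +6.5 kcal/mol to +9.6 kcal/mol; this step, one of those counted, lies inside that span. For a further step in this class, add 8.1 kcal/mol to the value at B3LYP-D3(BJ)/def2-SVP, and the result estimates its reaction energy at ωB97M-V/def2-TZVP, give or take 1.6 kcal/mol (how far the span above reaches from its median); the margin tells how well the one level can stand in for the other in this class, not how accurate either is. For this step the rule yields -46.4 kcal/mol plus 8.1 kcal/mol, that is -38.3 kcal/mol, against -38.2 kcal/mol at ωB97M-V/def2-TZVP; 0.1 kcal/mol apart, inside the margin.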